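Begin with what is drawn: `[O:2]=[C:1](C)[O:9][C@:5]1(OC(=O)c2c([C@@H]1C)c(c(OC)cc2O)C)[CH2:6]O>>[C:5]1(/OC(c2c(cc(c(C)c2[C@@H]1C)OC)O)=O)=[CH:6]\O.C[C:1](=[O:9])[OH:2]`. C5 carries the acetate through O9; it also carries the ring oxygen, the ring carbon with its methyl group, and C6. C6 carries a hydroxyl group, H6 and one further hydrogen. In the acetate, C1 bears O9, O2 and a methyl group. As drawn, the step is a loss of acetic acid from an acetate.

What has to change? O2-H6 forms, while C5-O9 and C6-H6 break. H6 has to leave C6 and bond to O2, the carbonyl oxygen of the acetate. In the drawn structures, C1-O2 becomes single, O9-C1 becomes a double bond, and C5-C6 becomes double. The drawing gives no distances, and those have to be known before anything else can be judged.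

How long are the two bonds that break in the reactant? The reactant has C5-O9 at 1.46 Å at the reactant end, next to a C6-H6 distance of 1.10 Å at the start of the path. And at the saddle point, which atom holds H6 closer, C6 or O2? The transition state shows lengths of 1.39 Å for O2-H6 and 2.26 Å for C5-O9 and 1.25 Å for C6-H6 at the saddle.

Can lengths alone tell how much of each bond remains? A second measure is needed here: GFN2-xTB yielded the bond orders, of Wiberg's kind. The calculation yields C5-O9 with a bond order of 0.14 in the transition structure, C6-H6 with a bond order of 0.54 and O2-H6 with a bond order of 0.30. What of the three bonds between heavy atoms whose order shifts? The same structure has C1-O2 with a bond order of 1.39, O9-C1 with a bond order of 1.53 and C5-C6 with a bond order of 1.27.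

The remaining questions concern energy: how high is this saddle point, and where do the products lie? From here on, barriers start from the starting minimum, in gas-phase free energy (1 atm, 298 K, low modes treated after Grimme). The neural network potential OrbMol v2 yielded the energies and geometries. The potential was fitted to ωB97M-V with def2-TZVPD. Every electronic energy includes a correction from a small network taught on similar steps at the potential's target DFT level. The step faces a 41.4 kcal/mol barrier. The balance of the two sides comes out as a 9.7 kcal/mol reaction energy, from one end of the path to the other, with the products together as one complex. The path was followed from one starting conformer. The drawing leaves out a hydrogen bond from a hydroxyl hydrogen to O2, present at the start. The thermal terms stem from the uncorrected potential.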